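In both reactions the alkene is `[CH2:1]=[CH:8]C(F)(F)F`, with the trifluoromethyl group on C8 and a methylene end at C1. Its partner is a nitrile ylide: `[CH2-][N+]#CCC` in the ethyl member and `[CH2-][N+]#Cc1ccc(F)cc1` in the 4-fluorophenyl member. The reaction of the ethyl member, with its labels, is `CC[C:6]#[N+:7][CH2-:3].FC(F)(F)[CH:8]=[CH2:1]>>CC[C:6]1=[N:7][CH2:3][CH2:1][C@@H:8]1C(F)(F)F`. The one group that differs stands on C6, an atom that gains a bond: C6-C8 forms, and C3-C1 forms as well. C8-C1 drops to a single bond, and C6-N7 drops from a triple to a double bond. N7 stays between C6 and C3 in the ring of the products, `CCC1=NCC[C@@H]1C(F)(F)F` and `Fc1ccc(C2=NCC[C@H]2C(F)(F)F)cc1`.

The forecaster pictured the filled orbital of the dipole pushing into the empty orbital of the alkene. It reasoned that a filled orbital raised in energy and localized on the dipole would lower the barrier. The forecaster thought that the ethyl group would leave the charge of the dipole concentrated on the three reacting atoms. It reasoned that such a compact ylide would bend into the cycloaddition geometry at small expense. The forecaster expected the 4-fluorophenyl ring to conjugate with C6 and to spread electron density into the ring. It argued that this conjugation would dilute the filled orbital and stabilize the separated ylide. It reasoned that part of the conjugation would have to be given up as C6 turned toward C8. The forecaster concluded that the ethyl member should have the lower barrier, and it guessed a definite gap between the two members.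

Unless the sentence names something else, read every energy as electronic energy at ωB97M-V/def2-TZVP on geometries from B3LYP-D3(BJ)/def2-SVP in the gas phase and every barrier as measured from the separated molecules. The blind forecast that the ethyl member would have the lower barrier holds: the barrier in electronic energy above the separated molecules at ωB97M-V/def2-TZVP//B3LYP-D3(BJ)/def2-SVP in the gas phase for the ethyl member, 0.0 kcal/mol, is lower than that for the 4-fluorophenyl member, 1.2 kcal/mol. On the size of the gap, the blind forecast of 2.5 kcal/mol for the gap by which the ethyl member would lie below the other, both barriers taken in electronic energy above the separated molecules at ωB97M-V/def2-TZVP//B3LYP-D3(BJ)/def2-SVP in the gas phase, came out 1.3 kcal/mol too large, which counts as a hit. With the group on C6 as the one change, the barrier in electronic energy above the separated molecules at ωB97M-V/def2-TZVP//B3LYP-D3(BJ)/def2-SVP in the gas phase of the ethyl member lies 1.2 kcal/mol below that of the 4-fluorophenyl member.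

For the transition states, the bond orders are of Wiberg's kind, in the IAO basis, at B3LYP-D3(BJ)/def2-SVP. The transition state is early in both members. The group on C6 stands at one of the two forming bonds, and C6-C8 is compared with C3-C1 in each member. At the transition state of the ethyl member, C3-C1 and C6-C8 are about equally far along, and C3-C1 and C6-C8 are about equally far along at the transition state of the 4-fluorophenyl member. The two members are about the same in the mean share of their change in bond order that the two forming bonds have made, the share of its change in bond order that C6-C8 has made, the share of its change in bond order that C3-C1 has made and the synchronicity, all at the transition state.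

At the end of the step, the reaction energy in electronic energy between the separate, relaxed molecules of the two sides at ωB97M-V/def2-TZVP//B3LYP-D3(BJ)/def2-SVP in the gas phase for the 4-fluorophenyl member, -79.4 kcal/mol, is higher than that for the ethyl member, -80.9 kcal/mol. Finally, the barrier in electronic energy above the separated molecules at B3LYP-D3(BJ)/def2-SVP in the gas phase for the 4-fluorophenyl member, -2.7 kcal/mol, and that for the ethyl member, -3.3 kcal/mol, are about the same.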